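The groups on and next to the reacting atoms can be read off the structures as drawn: `CN1[CH2:1][C:4](c2cccc(F)c2)=[C:6](C)[CH2:3]1>>Cn1[cH:1][c:4](-c2cccc(F)c2)[c:6](C)[cH:3]1.[H][H]`. The step drawn here, read from left to right, is a loss of dihydrogen from a five-membered ring (a 1,4-elimination across the ring).

What is the starting molecule? It is `CC1=C(c2cccc(F)c2)CN(C)C1`, a ring of five atoms, one of them nitrogen and the other four carbon. The ring nitrogen carries a methyl group. The molecule is neutral, with no formal charge on any atom.

What sits on the double bond of the ring? That bond joins C4 and C6. C4 bears a fluorophenyl group, with the fluorine meta to the bond that links the benzene ring to C4. C6 bears a methyl group.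

Which atoms give up hydrogen? They are C1 and C3, the two methylene carbons of the ring, and each of them is bonded to the ring nitrogen. C1 is also bonded to C4, and C3 is also bonded to C6. C1 carries H1 and a second hydrogen. C3 carries H3 and a second hydrogen.

Which bonds change? H1-C1 breaks and C3-H3 breaks. H1-H3 forms, joining two hydrogens that come from two different carbons, and it leaves as `[H][H]`. Within the ring, C4-C6 drops to a single bond, while C1-C4 rises to a double bond and C6-C3 rises to a double bond. The nitrogen keeps its three bonds, to the methyl group, to C1 and to C3.

What is the ring product? It is `C[c:6]1[cH:3]n(C)[cH:1][c:4]1-c1cccc(F)c1`. What is new in it is the pyrrole ring, in which C1 and C3 each bear one hydrogen.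

Both barriers count from the reactant at its lowest located minimum, at B3LYP-D3(BJ)/def2-SVP, with geometries and harmonic frequencies of that level, as an ideal gas at 298.15 K and 1 atm; in this class one molecule passes through the saddle point. A Gibbs free energy of activation adds to the electronic barrier the changes in zero-point energy, thermal enthalpy and, times minus the temperature, entropy. 45.7 kcal/mol in electronic energy, 41.5 kcal/mol in free energy: a correction of -4.2 kcal/mol. In the 159 reactions counted for this class the median correction is -4.1 kcal/mol, four in five from -4.8 kcal/mol to -3.7 kcal/mol; here it lies inside that range. A margin of 0.7 kcal/mol around the electronic barrier less 4.1 kcal/mol took in at least four in five of these reactions: keep it for a further reaction. For this reaction the median correction gives 41.6 kcal/mol, the computed barrier 41.5 kcal/mol: a gap of 0.1 kcal/mol, inside the margin.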